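`[c:7]1(cn[s:2][c:5]1-[c:1]1[c:8](ccc[cH:4]1)[O:9]c1c(cc(S(=O)(=O)Nc2ncc(cc2)F)cc1)C#N)[CH3:3]`

A: Watch the single bond C5-C1, which joins an isothiazole ring to a benzene ring: `[c:7]1(cn[s:2][c:5]1-[c:1]1[c:8](ccc[cH:4]1)[O:9]c1c(cc(S(=O)(=O)Nc2ncc(cc2)F)cc1)C#N)[CH3:3]`. Both rings stay whole throughout, and the start and the end are drawn alike.
B: What sort of motion runs about that bond?
A: The motion is a biaryl-type turn through the plane.
B: Where do the numbers for it come from?
A: The origin of both energies and geometries is the neural network potential OrbMol v2.
B: On the isothiazole side, C5 has the neighbours S2 and C7; on the benzene side, C1 has the neighbours C8 and C4. Which groups sit on them?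
A: Next to the axis, C7 bears a methyl group, S2 is bare, C8 bears an ether oxygen and C4 bears a hydrogen. Beyond O9 lies another benzene ring, carrying a nitrile and a sulfonamide whose nitrogen holds a fluorinated pyridine ring.
B: Which atoms meet as the rings swing through?
A: Going through the plane brings C7 past C4 and S2 past C8.
B: How far do the rings swing, and what does the top look like?
A: The twist of one ring against the other is about 55° at the outset, 1° at the top and about 55° at the finish. At the top the dihedral angle C7-C5-C1-C8 comes to 179°.
B: How tight are the contacts?
A: Where C7 passes C4, H3···H4 closes to 2.09 Å at the top. Where S2 passes C8, the nearest approach is S2···O9 at 2.65 Å.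
B: Does the frame around the bond give way?
A: The angle C7-C5-C1 reads 129° at the top, against 127° at the outset and 127° at the finish. At the top C5-C1 comes to 1.48 Å; it is 1.47 Å at the outset and 1.47 Å at the finish.
B: And what do the energies come to?
A: Counting starts at the starting minimum, in gas-phase electronic energy. The turn crosses a 2.7 kcal/mol barrier. The path was traced from a single starting conformer.
B: Where does the path end up?
A: The second minimum sits 1.0 kcal/mol above the first. From there the molecule faces a return barrier of 1.7 kcal/mol.
B: What stands behind those energies?
A: The potential stands in for ωB97M-V with def2-TZVPD.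
B: And the opposite passage through the plane?
A: The passage with C7 facing C8 was not computed.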